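`Cl[C:4]([CH:8]=[CH2:9])=[CH2:5].N#C/[CH:6]=[CH:7]/Cl`

Two carbon-carbon bonds have to be made: C9-C7 forms and C5-C6 forms. No bond of the drawn structures is broken outright. The diene `Cl[C:4]([CH:8]=[CH2:9])=[CH2:5]` carries chlorine on C4 and ends in the two methylene carbons C5 and C9. Its partner `N#C/[CH:6]=[CH:7]/Cl` carries the cyano group on C6 and chlorine on C7. Within the diene, C9-C8 drops to a single bond and C4-C5 drops to a single bond, while C8-C4 rises to a double bond. In the alkene partner, C7-C6 drops to a single bond. The product `N#C[C@H:6]1[CH2:5][C:4](Cl)=[CH:8][CH2:9][C@@H:7]1Cl` is therefore a cyclohexene in which C6 and C7 have become neighbouring stereocentres. At the saddle point the reacting atoms form a ring of six atoms, and the approach is exo.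

The saddle point and the minima on both sides of it were optimised at B3LYP-D3(BJ)/def2-SVP in the gas phase. Every other level named below is applied to these structures as they stand. How high is the barrier of this step? By how much does the answer differ when the energy is evaluated at another level? A convention is needed before any energy appears: unless something else is named, an energy here is an electronic energy at B3LYP-D3(BJ)/def2-SVP in the gas phase, and a barrier is counted from the separated molecules.

The shifts are told from the level of the geometries, beginning with its nearest relatives by name. For the same functional and basis set taken bare of the correction term, going from B3LYP-D3(BJ)/def2-SVP to B3LYP/def2-SVP//B3LYP-D3(BJ)/def2-SVP, in electronic energy in the gas phase, raises the barrier, counted from the separated molecules, by 9.9 kcal/mol. With the correction term kept and the other basis set taken, going from B3LYP-D3(BJ)/def2-SVP to B3LYP-D3(BJ)/def2-TZVP//B3LYP-D3(BJ)/def2-SVP, in electronic energy in the gas phase, raises the barrier, counted from the separated molecules, by 2.9 kcal/mol. Next comes the second functional in the original basis set: going from B3LYP-D3(BJ)/def2-SVP to PBE0-D3(BJ)/def2-SVP//B3LYP-D3(BJ)/def2-SVP, in electronic energy in the gas phase, lowers the barrier, counted from the separated molecules, by 1.6 kcal/mol. For that functional in the other basis set, going from B3LYP-D3(BJ)/def2-SVP to PBE0-D3(BJ)/def2-TZVP//B3LYP-D3(BJ)/def2-SVP, in electronic energy in the gas phase, moves the barrier, counted from the separated molecules, by 0.4 kcal/mol, which counts as about the same. For the remaining level of the series, going from B3LYP-D3(BJ)/def2-SVP to ωB97M-V/def2-TZVP//B3LYP-D3(BJ)/def2-SVP, in electronic energy in the gas phase, raises the barrier, counted from the separated molecules, by 6.0 kcal/mol.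

Now the barriers themselves, in the same order. For this cycloaddition the calculation finds a barrier in electronic energy above the separated molecules at B3LYP-D3(BJ)/def2-SVP in the gas phase that comes to 14.8 kcal/mol. The next level yields a barrier in electronic energy above the separated molecules at B3LYP/def2-SVP//B3LYP-D3(BJ)/def2-SVP in the gas phase that comes to 24.7 kcal/mol. Then comes a barrier in electronic energy above the separated molecules at B3LYP-D3(BJ)/def2-TZVP//B3LYP-D3(BJ)/def2-SVP in the gas phase that comes to 17.7 kcal/mol. The second functional returns a barrier in electronic energy above the separated molecules at PBE0-D3(BJ)/def2-SVP//B3LYP-D3(BJ)/def2-SVP in the gas phase that comes to 13.2 kcal/mol. Its companion entry is a barrier in electronic energy above the separated molecules at PBE0-D3(BJ)/def2-TZVP//B3LYP-D3(BJ)/def2-SVP in the gas phase that comes to 15.2 kcal/mol. The series closes with a barrier in electronic energy above the separated molecules at ωB97M-V/def2-TZVP//B3LYP-D3(BJ)/def2-SVP in the gas phase that comes to 20.8 kcal/mol.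

What is the energy of ring formation at each of these levels? The geometry's own level gives a reaction energy of -48.1 kcal/mol in electronic energy between the separate, relaxed molecules of the two sides at B3LYP-D3(BJ)/def2-SVP in the gas phase. The computed value next in line is a reaction energy of -39.2 kcal/mol in electronic energy between the separate, relaxed molecules of the two sides at B3LYP/def2-SVP//B3LYP-D3(BJ)/def2-SVP in the gas phase. There is then a reaction energy of -41.0 kcal/mol in electronic energy between the separate, relaxed molecules of the two sides at B3LYP-D3(BJ)/def2-TZVP//B3LYP-D3(BJ)/def2-SVP in the gas phase. The second functional has a reaction energy of -58.0 kcal/mol in electronic energy between the separate, relaxed molecules of the two sides at PBE0-D3(BJ)/def2-SVP//B3LYP-D3(BJ)/def2-SVP in the gas phase. Beside it stands a reaction energy of -51.9 kcal/mol in electronic energy between the separate, relaxed molecules of the two sides at PBE0-D3(BJ)/def2-TZVP//B3LYP-D3(BJ)/def2-SVP in the gas phase. The final entry is a reaction energy of -49.8 kcal/mol in electronic energy between the separate, relaxed molecules of the two sides at ωB97M-V/def2-TZVP//B3LYP-D3(BJ)/def2-SVP in the gas phase.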